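Four bonds change in `C[C:7]1=[CH:5][C:9](=O)[C@H:6]1OC(F)(F)F>>C/[C:7]([CH:5]=[C:9]=O)=[CH:6]\OC(F)(F)F`: C9-C6, C9-C5, C7-C6 and C5-C7. As drawn, from left to right, this step is an electrocyclic ring opening of a cyclobutenone to a vinylketene.

On the left stands the starting ketone, built on a ring of four carbon atoms. Walk round that ring and you meet C7, C5, C9 and C6, and then you are back at C7. C7 and C5 share the ring double bond, C9 is the carbonyl carbon, and C6 is the saturated carbon that links C9 to C7.

Now look at what each of these atoms carries. C7 bears a methyl group. C5 bears one hydrogen. C9 bears the carbonyl oxygen. C6 bears one hydrogen and a trifluoromethoxy group, attached through its oxygen, and C6 is the one stereocentre in the drawing. The carbonyl carbon is therefore bonded directly to the carbon with the trifluoromethoxy group, and the methyl group stands on the other ring neighbour of that carbon.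

On the right stands an open chain with the same atoms: nothing is added and nothing leaves. The one bond that is cut outright is C9-C6, which breaks. No bond forms between atoms that were apart in the reactant, so every other change is a change of order between atoms already joined. C9-C5 rises to a double bond. The carbonyl oxygen stays on C9, which gives that carbon two double bonds, one to C5 and one to oxygen: this is the ketene end of the product. C7-C6 rises to a double bond, with the methyl group on C7 and the trifluoromethoxy group on C6. C5-C7 drops to a single bond, and it now links the ketene end to the new alkene.

Read along the product and the four carbons run in a line, C6, C7, C5, C9, with the methyl group as a branch at C7. The hydrogens on C5 and C6 stay on their carbons, and the bonds inside the trifluoromethoxy group stay as drawn. The product drawing fixes the arrangement about C7-C6.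

How far a bond has come means the share that it has made of its change in Wiberg bond order between the path's two ends; energies are electronic, at B3LYP-D3(BJ)/def2-SVP, in the gas phase, counted from the minimum at the reactant end of the path. The barrier comes to 22.7 kcal/mol, the reaction energy to -1.0 kcal/mol. At the saddle point C9-C6 measures 2.10 Å (bond order 0.41). The 632 steps of its class, computed alike, have a median of 59% for how far the breaking bond has come at the saddle point, and eight of ten lie between 56% and 63%; here it is 57%: this step lies at the lower edge of that span, within a point of its end. Halved at the median of their reaction energies, -1.5 kcal/mol, these steps show a median of 58% at the saddle points of the half with the lower reaction energies and of 60% in the other half: in this class the bonds have come less far at the saddle points of the steps with the lower reaction energies; this step is of the half with the higher reaction energies. Its class beside two others computed alike, in the order of their median reaction energies; each gives that median and the median of how far the bonds have come at the saddle points: 149 steps of the kind a 1,3-dipolar cycloaddition of a nitrile imine to an alkyne: -107.9 kcal/mol, 15%; 94 steps of the kind a six-electron ring closure of a dienylketene to a cyclohexa-2,4-dienone: -28.2 kcal/mol, 28%; this step's own class, 632 steps: -1.5 kcal/mol, 59%. In this step's class the bonds have come within 4 points of the class's median in eight of ten or more of the steps: so much to allow for on a next step of the class; less far the lower that next step's reaction energy.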